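`C[C:1]#[N+:4][CH2-:6].C[C:5]#[C:9]C1CCC1`

Two bonds have to be made and none is drawn as breaking: C1-C5 and C6-C9 are the new bonds in `C[C:1]#[N+:4][CH2-:6].C[C:5]#[C:9]C1CCC1>>C[C:1]1=[N:4][CH2:6][C:9](C2CCC2)=[C:5]1C`. On the left stands the nitrile ylide `C[C:1]#[N+:4][CH2-:6]`, a chain of three atoms, C1, N4 and C6, with a methyl group on C1. A triple bond ties C1 to N4, and the formal charges are drawn as plus on N4 and minus on the methylene end C6. Its partner `C[C:5]#[C:9]C1CCC1` is an alkyne: C5 bears a methyl group, C9 bears a cyclobutyl ring, and C5-C9 is the triple bond. The two ends of the chain, C1 and C6, are the atoms that meet the alkyne carbons. The two methyl-bearing carbons C1 and C5 are the ones joined, so the cyclobutyl ring ends up on the carbon bonded to the methylene C6.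

The product `C[C:1]1=[N:4][CH2:6][C:9](C2CCC2)=[C:5]1C` has a five-membered ring that holds one nitrogen atom. Around that ring, C1 keeps its methyl group and has a double bond to N4, C6 is a methylene between N4 and C9, and C5-C9 is drawn as a double bond. The formal charges on N4 and C6 are gone in this drawing.

The step drawn here, read from left to right, is a 1,3-dipolar cycloaddition of a nitrile ylide to an alkyne.

What the drawing leaves open is the height of the barrier and the place of the transition state on the path. What follows is electronic energy at B3LYP-D3(BJ)/def2-SVP in the gas phase wherever nothing else is named, with each barrier counted from the complex of the two partners. Here, bond orders are Wiberg bond orders in the IAO basis.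

The pairs of atoms to look at are C1 with C5 and C6 with C9. At 3% of the stretch of the path in which the bonds change the electronic energy at B3LYP-D3(BJ)/def2-SVP in the gas phase is 10.5 kcal/mol above the complex of the two partners, with C1-C5 at 2.69 Å (bond order 0.06), C6-C9 at 2.85 Å (0.06).

Where does the transition state lie? The transition state comes at 29% of the stretch of the path in which the bonds change. Looking at C1-C5 and C6-C9, at 29% of the stretch of the path in which the bonds change the electronic energy at B3LYP-D3(BJ)/def2-SVP in the gas phase is 13.8 kcal/mol above the complex of the two partners, with C1-C5 at 2.43 Å (bond order 0.20), C6-C9 at 2.52 Å (0.20).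

How high is the barrier? The calculation gives a 13.8 kcal/mol barrier in electronic energy above the complex of the two partners at B3LYP-D3(BJ)/def2-SVP in the gas phase, next to a 15.0 kcal/mol barrier in electronic energy above the complex of the two partners at ωB97M-V/def2-TZVP//B3LYP-D3(BJ)/def2-SVP in the gas phase.

How far have the new bonds got at the transition state? The two forming bonds have made 19% of their change in bond order at the transition state, on average: by that measure (under 40% early, over 60% late) it is early; where it lies on the way, in per cent of the stretch, is another measure. Along the path the bonds change in one stage.

Next come C1-C5 and C6-C9 once more: at 99% of the stretch of the path in which the bonds change the electronic energy at B3LYP-D3(BJ)/def2-SVP in the gas phase is 61.0 kcal/mol below the complex of the two partners, with C1-C5 at 1.64 Å (bond order 0.99), C6-C9 at 1.58 Å (0.97). At 99% of that stretch the path is not yet at its end: the energy there lies 23.2 kcal/mol above the minimum at the product end of the path. In the calculation the step has a reaction energy of -84.2 kcal/mol in electronic energy between the minima at the two ends of the path at B3LYP-D3(BJ)/def2-SVP in the gas phase.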